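`F[C:2]([CH:4]=[CH2:3])=[CH2:6].C[C:8](C)=[CH:9]C(=O)C(F)(F)F`

Start with the ring: at the saddle point the reacting atoms form a ring of six atoms, running C3, C4, C2, C6, C8, C9 and back to C3. The step as drawn is `F[C:2]([CH:4]=[CH2:3])=[CH2:6].C[C:8](C)=[CH:9]C(=O)C(F)(F)F>>C[C:8]1(C)[CH2:6][C:2](F)=[CH:4][CH2:3][C@H:9]1C(=O)C(F)(F)F`. As drawn, from left to right, this step is a Diels-Alder reaction.

Now read the drawing. In `[CH2:3]=[CH:4][C:2](=[CH2:6])F` the fluorine sits on C2, and the double bonds are C2-C6 and C3-C4. In `C[C:8](C)=[CH:9]C(=O)C(F)(F)F` the double bond is C9-C8, with two methyl groups on C8 and the trifluoroacetyl group on C9. Two bonds form, C3-C9 and C6-C8. C9-C8, C3-C4 and C2-C6 each drop to a single bond, and C4-C2 rises to a double bond. That gives `C[C:8]1(C)[CH2:6][C:2](F)=[CH:4][CH2:3][C@H:9]1C(=O)C(F)(F)F`, with the fluorine still on C2.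

The shape at the saddle point is endo, with trifluoroacetyl as the reference group, and s-cis. The saddle point and the minima on both sides were optimised at B3LYP-D3(BJ)/def2-SVP, and each other level below is a single point on those geometries.

Open questions: how high is the barrier, what does the whole step come to, and how far do these numbers differ from level to level?

For the energies, energies are given in electronic energy at B3LYP-D3(BJ)/def2-SVP in the gas phase and a barrier is counted from the separated molecules, unless something else is named. The calculation gives a 12.9 kcal/mol barrier at B3LYP-D3(BJ)/def2-SVP in the gas phase, in electronic energy, above the separated molecules. For the whole step, the result is a -39.7 kcal/mol reaction energy at B3LYP-D3(BJ)/def2-SVP in the gas phase, in electronic energy, between the separate, relaxed molecules of the two sides.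

Next level: B3LYP-D3(BJ)/6-31G(d), which changes the basis set. Here the saddle point comes out with a 12.5 kcal/mol barrier at B3LYP-D3(BJ)/6-31G(d)//B3LYP-D3(BJ)/def2-SVP in the gas phase, in electronic energy, above the separated molecules. The whole step comes to a -39.6 kcal/mol reaction energy at B3LYP-D3(BJ)/6-31G(d)//B3LYP-D3(BJ)/def2-SVP in the gas phase, in electronic energy, between the separate, relaxed molecules of the two sides. From B3LYP-D3(BJ)/def2-SVP to B3LYP-D3(BJ)/6-31G(d)//B3LYP-D3(BJ)/def2-SVP the barrier, counted from the separated molecules, moves by 0.4 kcal/mol: the two values count as about the same; both barriers are in electronic energy in the gas phase.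

Final level: B3LYP/def2-SVP, which keeps the basis set of the geometry's level. On the same structures, the saddle point has a 24.8 kcal/mol barrier at B3LYP/def2-SVP//B3LYP-D3(BJ)/def2-SVP in the gas phase, in electronic energy, above the separated molecules. For the whole step, this level's single points yield a -28.8 kcal/mol reaction energy at B3LYP/def2-SVP//B3LYP-D3(BJ)/def2-SVP in the gas phase, in electronic energy, between the separate, relaxed molecules of the two sides. From B3LYP-D3(BJ)/def2-SVP to B3LYP/def2-SVP//B3LYP-D3(BJ)/def2-SVP the barrier, counted from the separated molecules, rises by 11.9 kcal/mol; both barriers are in electronic energy in the gas phase.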